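`CC(C)/[CH:6]=[S+:5]/[O-:4].C/[CH:3]=[CH:8]/c1ccco1>>CC(C)[C@@H:6]1[S:5][O:4][C@@H:8](c2ccco2)[C@@H:3]1C`

`CC(C)/[CH:6]=[S+:5]/[O-:4].C/[CH:3]=[CH:8]/C(F)(F)F>>CC(C)[C@H:6]1[S:5][O:4][C@H:8](C(F)(F)F)[C@H:3]1C`

The two reactions drawn here belong to one class: read from left to right, each is a 1,3-dipolar cycloaddition of a sulfine (a thiocarbonyl oxide) to an alkene.

Same in both, the 2-furyl member and the trifluoromethyl member: the dipole, `CC(C)/[CH:6]=[S+:5]/[O-:4]`, a sulfine with an isopropyl group on C6, a formal plus charge on S5 and a formal minus charge on O4. Same too: the core of the alkene, a double bond between C3 and C8 with a methyl group on C3. Two bonds form in each reaction: C6-C3 and O4-C8. C6-S5 drops to a single bond, and C3-C8 drops to a single bond. Note to self: no atom leaves; every atom of both partners ends up in the product. The one group changed stands on C8: a furan ring joined through the carbon next to its oxygen in the 2-furyl member, a carbon with three fluorines in the trifluoromethyl member. C8 is an atom that gains a bond, the one to O4: the changed group sits directly on a reacting atom. Products: each is a saturated five-membered ring, running S5, O4, C8, C3, C6 and back to S5, with no formal charges left. Around that ring the isopropyl group stays on C6, the methyl group on C3, and the 2-furyl or trifluoromethyl group on C8. The three ring carbons are drawn as stereocentres.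

The zero of both barriers is the separated molecules; no structure is optimised anew for either level: the geometries are those of B3LYP-D3(BJ)/def2-SVP; the numbers compared are electronic energies in the gas phase; which barrier is the lower is said only for gaps over 1.0 kcal/mol. At B3LYP-D3(BJ)/def2-SVP one finds a barrier of 6.3 kcal/mol for the 2-furyl member and of 9.6 kcal/mol for the trifluoromethyl member; between the two lies a gap of 3.3 kcal/mol, the 2-furyl member being the lower. At ωB97M-V/def2-TZVP the calculation gives 18.4 kcal/mol for the 2-furyl member and 21.7 kcal/mol for the trifluoromethyl member: the two lie 3.3 kcal/mol apart, and the 2-furyl member has the lower barrier. The change from B3LYP-D3(BJ)/def2-SVP to ωB97M-V/def2-TZVP moves the 2-furyl member's barrier by +12.1 kcal/mol and the trifluoromethyl member's by +12.1 kcal/mol: taken as the trifluoromethyl member's barrier less the 2-furyl member's, the gap is +3.3 kcal/mol before the change and after, the same to the tenth. Among 435 counted pairs that 354 reactions of the class form, barriers move by 11.6 kcal/mol in the median, gaps by 0.7 kcal/mol, each taken without its sign; in eight of ten pairs the gap moves by 1.1 kcal/mol at most; counted over the 296 pairs whose gap is called at B3LYP-D3(BJ)/def2-SVP: the same order at ωB97M-V/def2-TZVP in 248, the other order in none, too close to call in 48; this pair is among those counted. As for a further pair of this class, the gap at B3LYP-D3(BJ)/def2-SVP carries over to ωB97M-V/def2-TZVP as it is, within 1.1 kcal/mol in eight cases of ten; against a gap's 0.7 kcal/mol, a barrier's own median move is 11.6 kcal/mol: twice as much or more; these numbers are on the change of level alone, not on how true either level is. With 0.0 kcal/mol, the move of this pair's gap lies within the allowance of 1.1 kcal/mol; and the order stands: the lower barrier is the 2-furyl member's at B3LYP-D3(BJ)/def2-SVP and at ωB97M-V/def2-TZVP.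

How often such an estimate holds was counted on some computed cases of the class; for further cases it may hold less often.

Each member's transition state is the endo one; the exo paths are not compared here. Endo and exo go by the alkene's methyl group here, and not by its trifluoromethyl or aryl group.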